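How far along its path does the saddle point lie when `CC(C)(C)[C@@H:2]1[O:7][O:4][O:6][C@H:5]1C>>C/[CH:5]=[O+:6]/[O-:4].CC(C)(C)[CH:2]=[O:7]` runs from left to right, and where does that place this step among its relatives?

Let us begin with the bonds. Two bonds have to break, C5-C2 and O4-O7, and no new pair of atoms gets joined anywhere in the step. Two bonds that stay in place change their order as well: C5-O6 rises to a double bond, and O7-C2 rises to a double bond. As drawn, from left to right, this step is a cycloreversion of a primary ozonide to a carbonyl oxide and a carbonyl compound.

Now walk around the reactant, `C[C@@H:5]1[O:6][O:4][O:7][C@H:2]1C(C)(C)C`, atom by atom. It is a five-membered ring of two carbons and three oxygens, running C2, O7, O4, O6, C5 and back to C2. The two ring carbons are bonded directly to each other, and the three oxygens form a chain between them, with O4 as the middle oxygen of that chain. Cutting C5-C2 and O4-O7 splits the ring into two fragments: one holds C2 and O7, the other holds C5, O6 and O4.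

Next, the groups on the reacting atoms. C2 carries a tert-butyl group and one hydrogen. C5 carries a methyl group and one hydrogen. Both ring carbons are drawn with defined stereochemistry, and the three oxygens carry no substituents.

The fragment with C2 and O7 is `CC(C)(C)[CH:2]=[O:7]`, an aldehyde: the tert-butyl group and the hydrogen stay on C2, and O7 is its carbonyl oxygen. The fragment with C5 is `C/[CH:5]=[O+:6]/[O-:4]`, the carbonyl oxide: the methyl group and the hydrogen stay on C5, O6 stands in the middle with a formal positive charge, and O4 is the terminal oxygen with a formal negative charge. Those two formal charges cancel, and every atom of the reactant is found in one of the two products.

With those structures in hand, how far have C5-C2 and O4-O7 come at the saddle point, and how does that compare across the class?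

A bond's progress is the share made of its change in Wiberg bond order from end to end of the path; the energies, electronic, in the gas phase, at B3LYP-D3(BJ)/def2-SVP, count from the minimum at the reactant end of the path. 17.6 kcal/mol up to the saddle point, -10.7 kcal/mol from end to end of the path. The saddle point has C5-C2 at 1.93 Å (bond order 0.51) and O4-O7 at 2.03 Å (bond order 0.36). 54%: so far, on the mean, the two breaking bonds have come at the saddle point; over 32 steps of the class, computed alike, the median is 54%, and the middle eight tenths run from 53% to 58%: this step lies at that median. Halved at the median of their reaction energies, -10.1 kcal/mol, these steps show a median of 54% at the saddle points of the more downhill half and of 56% in the other half: in this class the bonds have come less far at the saddle points of the more downhill steps; this step is of the more downhill half. Over 87 classes computed alike the classes' saddle points lie at a median of 27% in the most downhill third of the classes, by their median reaction energies (-107.9 kcal/mol to -31.5 kcal/mol), of 39% in the middle third and of 51% in the third at the uphill end (-9.5 kcal/mol to +39.7 kcal/mol); this step's class, at -10.1 kcal/mol, stands in the middle third; for related steps textbooks know this direction, the more downhill the earlier the saddle point, as the Hammond postulate. Of every 100 steps of this step's class 0 have the bond in C5-C2's place further along at the saddle point, 91 the one in O4-O7's place, and in 9 the two are level or no call can be made; in this step O4-O7 is the further along.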